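Take `C[C:3](=[O:7])[C:9](C)=[C:5]=N>>[H]/N=[C:5]1/[O:7][C:3](C)=[C:9]1C` and ask which bonds have to be made and broken: what happens at C5-O7, C9-C5, C3-C9 and C3-O7? Sorted by what happens to the bonds, this step stands with steps that start from one molecule, from a public data set, recomputed alike, in which likewise a carbon-oxygen bond forms, a carbon-carbon single bond becomes a double bond, a carbon-carbon double bond becomes a single bond and a carbon-oxygen double bond becomes a single bond. For the class it counts which bonds change and which of them share an atom, nothing else in the molecule; no member has more than 9 non-hydrogen atoms. What do you have at the start? One open chain, a ketone joined to a cumulated pair of double bonds. C3 is the carbonyl carbon: it carries a methyl group, the double bond to O7 and a single bond to C9. C9 carries a methyl group of its own and a double bond to C5. And C5? It is the middle carbon of the cumulated pair, with no substituent of its own: one double bond runs to C9, the other to a nitrogen that bears one hydrogen. Where does O7 end up? C5-O7 forms, a new bond from the carbonyl oxygen to that middle carbon. C9-C5 drops to a single bond, C3-C9 rises to a double bond, and C3-O7 drops to a single bond. What is new in the product? A four-membered ring of three carbons and one oxygen. C5 now bears O7 and C9 as ring neighbours, with its double bond to nitrogen outside the ring. Gas phase, electronic energies, barriers from the minimum at the reactant end of the path; the geometries come from B3LYP-D3(BJ)/def2-SVP. Between B3LYP/def2-SVP and B3LYP-D3(BJ)/def2-SVP this step's barrier moves by +0.6 kcal/mol: from 26.7 kcal/mol to 27.3 kcal/mol. For that change the class's median is +0.3 kcal/mol over 123 steps computed alike; eight of ten lie between -0.2 kcal/mol and +0.7 kcal/mol; this step lies inside that span. In the median the class hardly moves, by +0.3 kcal/mol: what matters is the allowance; take the barrier at B3LYP/def2-SVP of a next step computed alike and add the median of its class; the barrier at B3LYP-D3(BJ)/def2-SVP should lie within 0.5 kcal/mol of that: in the class itself that held for eight of ten or more of the steps. On this step itself the barrier at B3LYP/def2-SVP lies 0.6 kcal/mol from the one at B3LYP-D3(BJ)/def2-SVP; the median added brings it to 27.0 kcal/mol, 0.3 kcal/mol away: within the allowance. This step is one of the 123 steps counted.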